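Seeing the two molecules side by side, the forecaster thought of a ring closure in which a four-carbon chain adds across a double bond. The reaction is `CO/[CH:3]=[CH:2]/[CH:1]=[CH2:6].O=C[C:8](Br)=[CH2:4]>>CO[C@H:3]1[CH:2]=[CH:1][CH2:6][C@@:8](Br)(C=O)[CH2:4]1`, and partner A is `[CH2:6]=[CH:1]/[CH:2]=[CH:3]/OC`, which bears C1, C2, C3 and C6, and partner B is `[CH2:4]=[C:8](Br)C=O`, which bears C4 and C8.

What must change can be read off the drawing. C6-C8 forms and C3-C4 forms, so a ring of six carbon atoms closes. C3 carries the methoxy group. C8 carries the bromine atom and the aldehyde group, and C4 is a methylene end.

How high would the barrier be? The forecaster reasoned that the methoxy group would push up the filled orbitals of one molecule and that the aldehyde group would pull down the empty orbitals of the other. Electrons should then flow from the first to the second, and the forecaster thought that this would keep the climb within reach. It reasoned further that the pairing of ends asked about would be the electronically mismatched one. Building a quaternary carbon at C8 was expected to cost extra. The loss of freedom when two molecules become one should add to the free energy as well.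

What would the saddle point look like? The forecaster expected the bond to the unsubstituted methylene end to be the shorter of the two new bonds. The bond to the doubly substituted carbon should be the longer one, in the forecaster's view. The forecaster judged that the ring closure would release free energy and that bond making would still be incomplete at the top, so it expected an early transition state.

Now the calculation, beginning with the geometry. The reacting atoms form a ring of six atoms at the saddle point, in an endo arrangement that has the aldehyde's carbonyl group s-cis to the C4-C8 double bond, with a single imaginary frequency of 493i cm-1. The optimised structure has C6-C8 at 2.36 Å at the transition state. On this distance, the forecast of 2.55 Å for C6-C8 came out 0.19 Å too long.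

The other new bond comes next. The same structure shows C3-C4 at 2.07 Å. The forecast of 2.15 Å for C3-C4 came out 0.08 Å too long, which counts as a hit.

How far have the bonds come? A convention is needed for that: by bond order is meant the Wiberg bond order in the IAO basis, by charge the IAO charge, at B3LYP-D3(BJ)/def2-SVP. By this count, C6-C8 has covered 29% of the way to its product bond order at the transition state, and C3-C4 has covered 46% of the way to its product bond order. Over the pair, the two forming bonds have made 38% of their change in bond order on average. As to the place of the saddle point on the path, the blind forecast that the transition state would be early holds: this is an early transition state.

Which way does charge move between the partners? In the orbital energies, the gap from the HOMO of partner A to the LUMO of partner B at B3LYP-D3(BJ)/def2-SVP, 3.4 eV, is smaller than the gap from the HOMO of partner B to the LUMO of partner A at B3LYP-D3(BJ)/def2-SVP, 7.0 eV. At the saddle point, partner A has given up 0.18 e of charge at the transition state.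

What does it cost to reach this geometry? An energy convention comes in here: what follows is free energy (low modes after Grimme, 1 atm) at ωB97M-V/def2-TZVP on geometries from B3LYP-D3(BJ)/def2-SVP in the gas phase wherever nothing else is named, with each barrier counted from the separated molecules. Bending the molecules into shape has its price, and the electronic distortion energy of partner A at B3LYP-D3(BJ)/def2-SVP in the gas phase, 21.2 kcal/mol, is larger than that of partner B, 11.9 kcal/mol. Set against this stands an electronic interaction energy of -22.3 kcal/mol between the two distorted partners at the transition state at B3LYP-D3(BJ)/def2-SVP in the gas phase. The saddle point then lies at a 10.9 kcal/mol barrier in electronic energy above the separated molecules at B3LYP-D3(BJ)/def2-SVP in the gas phase.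

What lies on the other side of the climb? The ring closure ends with a reaction energy in free energy (low modes after Grimme, 1 atm) between the separate, relaxed molecules of the two sides at ωB97M-V/def2-TZVP//B3LYP-D3(BJ)/def2-SVP in the gas phase that comes to -25.2 kcal/mol.

That leaves the height itself. The calculation finds a 33.1 kcal/mol barrier in free energy (low modes after Grimme, 1 atm) above the separated molecules at ωB97M-V/def2-TZVP//B3LYP-D3(BJ)/def2-SVP in the gas phase. Against this number, the blind forecast of 24.5 kcal/mol for the barrier in free energy (low modes after Grimme, 1 atm) above the separated molecules at ωB97M-V/def2-TZVP//B3LYP-D3(BJ)/def2-SVP in the gas phase came out 8.6 kcal/mol too low.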